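Student: How high is the barrier for this fragmentation, and how far does the number differ from one level of theory to another?

Tutor: Let us start with what the drawing shows. The reactant is `N[NH:3][CH2:1][C:2](=[O:4])[CH3:8]`. The carbonyl carbon C2 carries the oxygen O4, the methyl carbon C8 and the methylene carbon C1. C1 is bonded to the nitrogen N3, which bears the hydrogen H3 and an amino group. The products are carbon monoxide `[C-]#[O+]`, the hydrazone `C=NN` and methane `C`.

Now compare the two sides bond by bond. C2 keeps only O4, so C8-C2 breaks and C1-C2 breaks. The methyl group leaves as methane, and the hydrogen it needs is H3: N3-H3 breaks and C8-H3 forms. C1-N3 rises to a double bond, and C2-O4 rises to a triple bond. At the saddle point five of the six named atoms form a ring, and a bond that changes lies outside it.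

Three bonds break and one forms in the same step. What does that cost? Before any number, a word on conventions: energies are given in electronic energy at B3LYP-D3(BJ)/def2-SVP in the gas phase, unless something else is named, and a barrier is counted from the minimum at the reactant end of the path. The saddle point and the minima on both sides were optimised at that level, and every other level is a single point on those geometries.

For the climb, the calculation finds a barrier of 74.5 kcal/mol in electronic energy above the minimum at the reactant end of the path at B3LYP-D3(BJ)/def2-SVP in the gas phase. The two ends of the path are separated by a 13.2 kcal/mol reaction energy in electronic energy between the minima at the two ends of the path at B3LYP-D3(BJ)/def2-SVP in the gas phase.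

What do the other levels say? Take the one without the dispersion term and with the same basis set. It yields a barrier of 74.4 kcal/mol in electronic energy above the minimum at the reactant end of the path at B3LYP/def2-SVP//B3LYP-D3(BJ)/def2-SVP in the gas phase. As for the shift, set against B3LYP-D3(BJ)/def2-SVP, B3LYP/def2-SVP//B3LYP-D3(BJ)/def2-SVP moves the barrier, counted from the minimum at the reactant end of the path, by 0.2 kcal/mol, which counts as about the same, both in electronic energy in the gas phase. Its companion number is a 10.8 kcal/mol reaction energy in electronic energy between the minima at the two ends of the path at B3LYP/def2-SVP//B3LYP-D3(BJ)/def2-SVP in the gas phase.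

Next come the two levels with the other basis set. One of them gives a barrier of 79.2 kcal/mol in electronic energy above the minimum at the reactant end of the path at M06-2X/def2-TZVP//B3LYP-D3(BJ)/def2-SVP in the gas phase, along with a 12.4 kcal/mol reaction energy in electronic energy between the minima at the two ends of the path at M06-2X/def2-TZVP//B3LYP-D3(BJ)/def2-SVP in the gas phase. Set against B3LYP-D3(BJ)/def2-SVP, M06-2X/def2-TZVP//B3LYP-D3(BJ)/def2-SVP raises the barrier, counted from the minimum at the reactant end of the path, by 4.6 kcal/mol, both in electronic energy in the gas phase.

The remaining level returns a barrier of 79.5 kcal/mol in electronic energy above the minimum at the reactant end of the path at ωB97M-V/def2-TZVP//B3LYP-D3(BJ)/def2-SVP in the gas phase, and beside it stands an 11.5 kcal/mol reaction energy in electronic energy between the minima at the two ends of the path at ωB97M-V/def2-TZVP//B3LYP-D3(BJ)/def2-SVP in the gas phase. Set against B3LYP-D3(BJ)/def2-SVP, ωB97M-V/def2-TZVP//B3LYP-D3(BJ)/def2-SVP raises the barrier, counted from the minimum at the reactant end of the path, by 5.0 kcal/mol, both in electronic energy in the gas phase.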